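Notes for later, groups on the reacting atoms straight off the drawing: `COC(OC)/[C:6](=[CH:9]/[O:7][C:3](C)=O)[C:2](C)=[O:8]>>COC(OC)/[C:6]([CH:9]=[O:7])=[C:2](\C)[O:8][C:3](C)=O`.

The step drawn here, read from left to right, is a 1,5-shift of an acyl group between the two oxygens of an enol ester of a 1,3-dicarbonyl compound.

Left side. C6 is the middle carbon of the chain and bears three things: the dimethoxymethyl group, C2, and C9 through a double bond. The dimethoxymethyl group is an acetal carbon with two methoxy groups on it. It stands right next to both C2 and C9, and none of its bonds is on the list of changes. C9 bears one hydrogen and O7, so C9 is the enol carbon and O7 the enol oxygen. O7 is bonded to C3. C3 is the carbonyl carbon of an acetyl group: it bears a methyl group and a doubly bonded oxygen, and neither of these carries a label. On the other arm, C2 is a ketone carbon with a methyl group of its own and the doubly bonded O8. So the reactant is an enol acetate and a methyl ketone, both hanging on C6.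

Right side. C6 keeps the dimethoxymethyl group. C9 keeps its hydrogen and is now an aldehyde carbon, doubly bonded to O7. C2 keeps its methyl group, is doubly bonded to C6 and bears O8, and O8 bears the acetyl group. So the product is again an enol acetate, with C2 as the enol carbon. The enol carbon bears a hydrogen on the left and a methyl group on the right.

Bonds, then. O8-C3 forms. O7-C3 breaks. C3 keeps its methyl group and its doubly bonded oxygen throughout. The chain that links the two oxygens runs O7, C9, C6, C2, O8, and all four of its bonds change order. C2-C6 rises to a double bond. C9-O7 rises to a double bond. O8-C2 drops to a single bond. C6-C9 drops to a single bond.

A bond's progress is the share made of its change in Wiberg bond order from end to end of the path; the energies, electronic, in the gas phase, at B3LYP-D3(BJ)/def2-SVP, count from the minimum at the reactant end of the path.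

12.5 kcal/mol is the barrier, +1.6 kcal/mol the reaction energy.

The saddle point has O8-C3 at 1.72 Å (bond order 0.49) and O7-C3 at 1.75 Å (bond order 0.47).

The 73 steps of its class, computed alike, have a median of 50% for how far the two forming and breaking bonds have come at the saddle point, and eight of ten lie between 49% and 51%; here it is 51% on the mean: this step lies at the upper edge of that span, within a point of its end.

Of these steps the half with a reaction energy of +0.3 kcal/mol or under has its saddle points at a median of 50%, the other half at 51%: within a point of each other: in this class the two halves do not part; this step is of the half with the higher reaction energies.

Beside two other classes computed alike, from the most downhill on, each with its median reaction energy and the median of how far the bonds have come at its saddle points: an addition of a singlet carbene to an alkyne (a cyclopropene forms), 45 steps: -66.8 kcal/mol, 26%; a hetero-Diels-Alder reaction of a heterodiene with an alkene, 165 steps: -29.0 kcal/mol, 35%; this step's class, 73 steps: +0.3 kcal/mol, 50%.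

A next step of this step's class has one point to allow for around the class's median: eight of ten or more of its steps keep within that.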